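Look at the drawing with me and read off the groups: in `FC(F)(F)[CH2:7][C:2][Cl:4]>>FC(F)(F)/[CH:7]=[CH:2]/[Cl:4]`, a trifluoromethyl group sits on C7 and a chlorine, Cl4, sits on C2. As drawn, from left to right, this step is a 1,2-shift of hydrogen in a singlet carbene. What is the molecule on the left? It is a carbene: C2 is bonded to C7 and Cl4 and carries no hydrogen, and C7 is a methylene carbon bearing H7 and a second hydrogen. And the molecule on the right? It is an alkene, with one hydrogen on C7 and one on C2, and with the trifluoromethyl group and the chlorine drawn trans across the double bond. Which bonds change, then? H7 passes from C7 to C2: H7-C2 is the new bond, and H7-C7 is lost. C7-C2 rises to a double bond. The comparison is of electronic energies in the gas phase; by reaction energy is meant the difference between the reactant and the product, each at its lowest located minimum; the two levels differ in how the energy is computed, not in the structures: the geometries are those of B3LYP-D3(BJ)/def2-SVP. The reaction energy of this step is -60.9 kcal/mol at B3LYP-D3(BJ)/def2-SVP, -59.5 kcal/mol at B3LYP-D3(BJ)/def2-TZVP, a shift of +1.4 kcal/mol. For this class (117 counted steps), the shift has its median at +1.5 kcal/mol; +0.7 kcal/mol to +2.2 kcal/mol holds eight of ten; this step is among those counted and lies inside that span. Given a further step of the class, the estimate of the reaction energy at B3LYP-D3(BJ)/def2-TZVP is the value at B3LYP-D3(BJ)/def2-SVP plus 1.5 kcal/mol, with a margin of 0.8 kcal/mol, that span's farthest reach from its median; the margin tells how well the one level can stand in for the other in this class, not how accurate either is. For this step the rule yields -60.9 kcal/mol plus 1.5 kcal/mol, that is -59.4 kcal/mol; the calculation at B3LYP-D3(BJ)/def2-TZVP has -59.5 kcal/mol, a gap of 0.1 kcal/mol, inside the margin.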